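In the reaction `C=C[C:4]#[N+:7][O-:3].O=C1C=C(Cl)C(=O)[CH:9]=[CH:5]1>>C=C[C:4]1=[N:7][O:3][C@H:9]2C(=O)C(Cl)=CC(=O)[C@@H:5]12`, which bonds change, how high is the barrier, and how far does that barrier differ from one setting of the calculation to the next?

The ring of atoms in which the bonds change holds five atoms at the saddle point: C4, N7 and O3 of the nitrile oxide, and C5 and C9 of the chloroquinone. The nitrile oxide as drawn is an open chain. C4 carries the vinyl group and is triple-bonded to N7, N7 bears a formal positive charge, and O3 bears a formal negative charge, so the molecule is neutral overall. Its two ends, C4 and O3, are the atoms that take up new partners.

The chloroquinone is a six-membered ring with two carbonyl groups and two carbon-carbon double bonds. One of these double bonds has chlorine on one of its carbons and stands unchanged in the product. The one that reacts is C5-C9, whose two carbons each carry a hydrogen. Reading round the ring, C9 is joined to the carbonyl carbon next to the chlorine-bearing carbon, and C5 is joined to the other carbonyl carbon.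

The product joins C4 to C5 and O3 to C9, so the oxygen end of the nitrile oxide stands on the carbon described above as C9. C4-C5 forms and O3-C9 forms in the same step. C4-N7 drops from a triple to a double bond, and C5-C9 drops to a single bond. N7 and O3 are neutral as drawn in the product. In the product, C4, N7, O3, C9 and C5 make up a new ring fused to the six-membered ring at C5-C9. The vinyl group stays on C4, and C5 and C9 are stereocentres as drawn.

How high is the barrier of this step?

Energies are electronic, at B3LYP-D3(BJ)/def2-SVP; the barrier is counted from the complex of the two partners; each number in a solvent rests on single points at the gas-phase geometries and is set against the gas phase; 0.5 kcal/mol or less counts as about the same. For this saddle point the calculation gives a barrier of 13.8 kcal/mol in the gas phase. In acetonitrile the conductor-like model leaves the barrier unchanged to the tenth of a kcal/mol and SMD raises it by 0.3 kcal/mol: both count as about the same as in the gas phase. In toluene the conductor-like model leaves the barrier unchanged to the tenth of a kcal/mol and SMD raises it by 0.6 kcal/mol: the first counts as about the same as in the gas phase. Between the two solvents in the conductor-like model the barrier differs by 0.0 kcal/mol, which counts as about the same. By charge is meant the IAO charge. The labelled atoms are C4, the carbon bearing the vinyl group, N7 and O3 of the nitrile oxide, and C5 and C9, the two hydrogen-bearing carbons of the reacting double bond of the chloroquinone; at them C4-C5 and O3-C9 form, C4-N7 drops to a double bond, C5-C9 drops to a single bond, and N7-O3 is drawn single on both sides. At the transition state the labelled atoms bear about as much charge, signs aside, as at the reactant end of the path. Take 100 steps computed alike whose labelled atoms bear about as much charge, signs aside, at the transition state: acetonitrile in the conductor-like model lowers the barrier in 47 of them, leaves it about the same in 35 and raises it in 18; this step is among the 35 with about the same barrier; in SMD acetonitrile leaves this step's barrier about the same.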